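Let us start at the reactant end of the path, with the two partners side by side and every bond still as drawn. On the left of the board we have `[CH:9]#[N+:1][CH2-:2]`, a chain of three heavy atoms: C9, then N1 with its formal positive charge, then the methylene carbon C2 with the formal negative charge. On the right we have `N#C[C:6]1=[CH:5]CCC1`, a five-membered carbocycle that holds one double bond, C5-C6. The cyano group stands on C6, while C5 bears a hydrogen.

The product is `N#C[C@@:6]12CCC[C@@H:5]1[CH:9]=[N:1][CH2:2]2`. Reading it against the reactants, we see what has to happen. C9-C5 forms, and C2-C6 forms. The two ends of the three-atom chain each find one carbon of the ring alkene, so a second ring closes onto the carbocycle, and C5-C6 becomes the edge that both rings share. C5-C6 drops to a single bond, and C9-N1 drops from a triple to a double bond. C6 ends up with four carbon neighbours, the cyano group among them.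

What do we want to know as we walk along? Where on the path does the transition state lie? How high is the climb? And how far along does each of the two new bonds stand at the places where we stop?

We need two conventions on the board. For the bookkeeping of the bonds, by bond order is meant the Wiberg bond order in the IAO basis, by charge the IAO charge. For the energies, energies are given in electronic energy at B3LYP-D3(BJ)/def2-SVP in the gas phase, unless something else is named, and a barrier is counted from the complex of the two partners.

Our opening stop is close to the start of the stretch, and what we look at there is the pair of carbon-carbon distances between the partners. In the calculation, 2% into the stretch of the path in which the bonds change, the electronic energy at B3LYP-D3(BJ)/def2-SVP in the gas phase stands at 3.1 kcal/mol above the complex of the two partners; C9-C5 is 2.63 Å long (bond order 0.09), C2-C6 is 2.89 Å long (0.04).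

Next we ask for the top of the profile. Here the transition state comes at 29% of the stretch of the path in which the bonds change, and judged by how far the bond changes have come, the transition state is early. The climb itself comes out as a barrier in electronic energy above the complex of the two partners at B3LYP-D3(BJ)/def2-SVP in the gas phase that comes to 7.0 kcal/mol. Beside it we write the single-point value on the same geometries, a barrier in electronic energy above the complex of the two partners at ωB97M-V/def2-TZVP//B3LYP-D3(BJ)/def2-SVP in the gas phase that comes to 8.9 kcal/mol.

Is there any further feature on the way, a second hump or a resting place? The computed profile says that the path has a single stage.

Now for the two new bonds, each taken by its own midpoint. C9-C5 reaches half of its change at 44% of the stretch of the path in which the bonds change. C2-C6 reaches half of its change at 55% of that stretch.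

That sends us to a stop near the middle of the stretch, past the saddle point, where we look again at the same two distances and at the energy. At that place, 51% into the stretch of the path in which the bonds change, the electronic energy at B3LYP-D3(BJ)/def2-SVP in the gas phase stands at 0.7 kcal/mol below the complex of the two partners; C9-C5 is 1.99 Å long (bond order 0.62), C2-C6 is 2.41 Å long (0.43).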